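`C[CH2:5][CH2:7][C:2](C)(N)[N:3]=O`

Four atoms carry all the change in this step: C5, C7, C2 and N3, which at the saddle point form a ring of four reacting atoms. The starting material is `CCCC(C)(N)N=O`, written with labels as `C[CH2:5][CH2:7][C:2](C)(N)[N:3]=O`. C2 is the carbon that holds a methyl group, an amino group and the nitroso nitrogen N3. From C2 the propyl chain runs out through C7 to C5, and C5 bears the terminal methyl group.

Reading the products tells what has to happen. One fragment is `[CH2:7]=[C:2](C)N`, the other is `C[CH2:5][N:3]=O`. The nitroso group leaves C2, so C2-N3 breaks. The chain is cut between its two methylene carbons, so C7-C5 breaks. The ethyl piece released in this way picks up the nitroso nitrogen, and C5-N3 forms. In the remaining fragment C2-C7 rises to a double bond, with the amino group and the methyl group still on C2. In plain terms, the nitroso group is handed from C2 to C5 while the molecule splits in two.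

For anyone planning around such a fragmentation, the open questions are simple. How high is the barrier for this four-atom exchange? And how far does that number depend on the level at which the energy is taken, when the structures stay as they were optimised?

A word on conventions comes before any energy: the level is B3LYP-D3(BJ)/def2-SVP in the gas phase and the energies are given in electronic energy, unless something else is named; a barrier is counted from the minimum at the reactant end of the path.

For the geometry's own level and the two single-point levels set next to it, keeping the structures of the saddle point and of the minima on both sides as B3LYP-D3(BJ)/def2-SVP gave them, the barrier in electronic energy above the minimum at the reactant end of the path in the gas phase is 64.1 kcal/mol at B3LYP-D3(BJ)/def2-SVP, 64.6 kcal/mol at B3LYP/def2-SVP and 73.2 kcal/mol at ωB97M-V/def2-TZVP.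

What does the dispersion correction contribute to the climb? Here at B3LYP-D3(BJ)/def2-SVP, in electronic energy, the D3(BJ) dispersion term moves the barrier, counted from the minimum at the reactant end of the path, by 0.5 kcal/mol, which counts as about the same.

Next is the remaining level, with a different name in both parts: in electronic energy in the gas phase, the change from B3LYP-D3(BJ)/def2-SVP to ωB97M-V/def2-TZVP//B3LYP-D3(BJ)/def2-SVP raises the barrier, counted from the minimum at the reactant end of the path, by 9.1 kcal/mol.

What about the energy balance between the two ends of the path? The optimised minima yield a reaction energy of 14.9 kcal/mol in electronic energy between the minima at the two ends of the path at B3LYP-D3(BJ)/def2-SVP in the gas phase. With the dispersion term left out, the same question is answered by a reaction energy of 13.2 kcal/mol in electronic energy between the minima at the two ends of the path at B3LYP/def2-SVP//B3LYP-D3(BJ)/def2-SVP in the gas phase. The final single point comes out as a reaction energy of 16.4 kcal/mol in electronic energy between the minima at the two ends of the path at ωB97M-V/def2-TZVP//B3LYP-D3(BJ)/def2-SVP in the gas phase.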